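Look at the bonds that have to be made and broken in `CC(C)/[CH:3]=[S+:7]/[O-:4].c1ccc([C:8]#[CH:6])nc1>>CC(C)[C@H:3]1[S:7][O:4][CH:6]=[C:8]1c1ccccn1`. What has to be made? Two bonds form: C3-C8 and O4-C6. What has to give way? C3-S7 drops to a single bond, and C8-C6 drops from a triple to a double bond. No bond is cut outright as drawn, so every atom of both reactants turns up in the product.

Who are the partners? The sulfur partner, `CC(C)/[CH:3]=[S+:7]/[O-:4]`, carries an isopropyl group and a hydrogen on C3. C3 is doubly bonded to S7, and S7 is bonded to O4. As drawn, S7 bears a formal plus and O4 a formal minus. The other partner, `[CH:6]#[C:8]c1ccccn1`, is a terminal alkyne: C6 bears a hydrogen, and C8 bears a pyridine ring, joined through the ring carbon next to the nitrogen.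

Which end goes where? You can read that off the drawing. C3 is joined to C8, the carbon with the pyridine ring, and O4 is joined to C6, the carbon with the hydrogen.

What comes out is `CC(C)[C@H:3]1[S:7][O:4][CH:6]=[C:8]1c1ccccn1`. Walk round its ring: C3, S7, O4, C6, C8 and back to C3, a ring of five atoms. C6 and C8 now share the ring's double bond, and the formal charges on S7 and O4 are gone. O4 starts with one neighbour, S7, and ends with two, S7 and C6. C3 now has four different neighbours: its hydrogen, the isopropyl group, S7 and C8. The product is drawn with a defined configuration at that carbon.

And the saddle point between these structures? At the transition state the reacting atoms form a ring: C3, S7, O4, C6 and C8.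

Now to the energy of this step. Energies are electronic, at B3LYP-D3(BJ)/def2-SVP; the barrier is counted from the complex of the two partners; each number in a solvent rests on single points at the gas-phase geometries and is set against the gas phase; 0.5 kcal/mol or less counts as about the same. The calculation gives this step a barrier of 16.4 kcal/mol in the gas phase. Acetonitrile raises the barrier by 2.0 kcal/mol in the conductor-like model and raises it by 1.4 kcal/mol in SMD. Toluene raises the barrier by 1.0 kcal/mol in the conductor-like model and raises it by 0.5 kcal/mol in SMD: the second counts as about the same as in the gas phase. Of the two solvents in the conductor-like model, acetonitrile gives the higher barrier, by 1.0 kcal/mol. By charge is meant the IAO charge. The labelled atoms are C3, S7 and O4 of the sulfur partner and C8 and C6 of the alkyne: C3-C8 and O4-C6 form, C3-S7 drops to a single bond, and C8-C6 drops from a triple to a double bond. At the transition state the labelled atoms bear 0.48 e less charge, signs aside, than at the reactant end of the path. In every 100 steps computed alike whose labelled atoms bear over 0.10 e less charge, signs aside, at the transition state, acetonitrile in the conductor-like model lowers the barrier in 30, raises it in 35 and leaves it about the same in 35: this step belongs to the 35 with the higher barrier; in SMD acetonitrile raises this step's barrier. The def2-SVP basis is too small for the bonds of oxidised sulfur. With the geometries unchanged, a better level, ωB97M-V/def2-TZVP, gives this step a gas-phase barrier of 25.0 kcal/mol.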